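The bonds that have to be made and broken are read from the labelled reaction `FC(F)(F)[C:4]1=[CH:3][CH2:6][CH2:1]1>>FC(F)(F)[C:4]([CH:3]=[CH2:6])=[CH2:1]`. The step drawn here, read from left to right, is an electrocyclic ring opening of a cyclobutene. The reactant is a ring of four carbons, which run C4, C3, C6, C1 around the ring and back to C4. C3-C4 is the one double bond of the ring, and the other three ring bonds, C6-C3, C6-C1 and C4-C1, are drawn single. The ring has one substituent, the trifluoromethyl group, and it stands on C4. C4 therefore bears no hydrogen, and its three neighbours are C3, C1 and the carbon of that group. C3 bears one hydrogen. C1 and C6 are the two methylene carbons of the ring. They differ in their neighbours: C1 is bonded to the substituted carbon C4, while C6 is bonded to C3, which carries the hydrogen. One bond breaks, C6-C1, and the ring is lost with it. Apart from that bond, neither side of the reaction shows a bond between two atoms that were unbonded on the other side, so every other change is a change of bond order. C6-C3 rises to a double bond, C4-C1 rises to a double bond, and C3-C4 drops to a single bond. The product is an open-chain diene with C1 and C6 as its two methylene ends. C3-C4 is now the single bond that links the two double bonds, and the trifluoromethyl group stands on C4, an inner carbon of the chain. Geometries from B3LYP-D3(BJ)/def2-SVP; on them electronic energies in the gas phase, barriers from the reactant at its lowest located minimum. Between B3LYP/def2-SVP and B3LYP-D3(BJ)/def2-SVP this step's barrier moves by -0.7 kcal/mol: from 36.4 kcal/mol to 35.7 kcal/mol. That move has a median of -0.7 kcal/mol in its class (208 steps computed alike) and runs from -1.0 kcal/mol to +0.1 kcal/mol in eight of ten: this step lies inside that span. For a next step of this class computed alike: add the class's median to the barrier at B3LYP/def2-SVP and allow for 0.8 kcal/mol: so near the sum came to the barrier at B3LYP-D3(BJ)/def2-SVP in eight of ten or more of these steps. On this step itself 36.4 kcal/mol with the median added gives 35.7 kcal/mol, 0.0 kcal/mol from the 35.7 kcal/mol at B3LYP-D3(BJ)/def2-SVP: within that allowance.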